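Let us start at the board with what is drawn: `FC(F)S[C:5]([O:6][CH2:2][CH:7]=[CH2:9])=[S:1]>>FC(F)S[C:5](=[O:6])[S:1][CH2:9][CH:7]=[CH2:2]`. C5 carries three neighbours: S1 by a double bond, O6 by a single bond, and a sulfur that bears the difluoromethyl group. O6 holds the allyl chain, with C2 as its methylene end, C7 in the middle and C9 as the terminal alkene carbon. On the right, S1 holds the chain through C9, and C5 has O6 as its double-bonded partner. Reading across, S1-C9 forms and O6-C2 breaks. C5-O6 rises to a double bond and S1-C5 drops to a single bond. C2-C7 rises to a double bond and C7-C9 drops to a single bond. The sulfur with the difluoromethyl group stays on C5 on both sides.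

As drawn, from left to right, this step is a concerted [3,3] rearrangement of an O-allylic thiono compound to the S-allylic thiolo compound.

So we have a saddle point to talk about, and several questions. How high is it? What happens to that height as we pass from one kind of energy to the next? And what do other levels and other media make of the same structures?

We need a convention before the first energy: the setting, unless another is named: electronic energy, ωB97M-V/def2-TZVP//B3LYP-D3(BJ)/def2-SVP, the gas phase; a barrier is measured from the reactant at its lowest located minimum. In that setting the calculation finds a barrier in electronic energy above the reactant at its lowest located minimum at ωB97M-V/def2-TZVP//B3LYP-D3(BJ)/def2-SVP in the gas phase that comes to 28.2 kcal/mol.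

Now we go through the kinds of energy, one at a time. With zero-point energy included, we arrive at a barrier in electronic energy with zero-point energy above the reactant at its lowest located minimum at ωB97M-V/def2-TZVP//B3LYP-D3(BJ)/def2-SVP in the gas phase that comes to 26.8 kcal/mol. Enthalpy comes next, as a barrier in enthalpy above the reactant at its lowest located minimum at ωB97M-V/def2-TZVP//B3LYP-D3(BJ)/def2-SVP in the gas phase that comes to 26.6 kcal/mol. Free energy enters the board as a barrier in free energy (harmonic, 1 atm) above the reactant at its lowest located minimum at ωB97M-V/def2-TZVP//B3LYP-D3(BJ)/def2-SVP in the gas phase that comes to 27.7 kcal/mol. Treating the low modes after Grimme, we write a barrier in free energy (low modes after Grimme, 1 atm) above the reactant at its lowest located minimum at ωB97M-V/def2-TZVP//B3LYP-D3(BJ)/def2-SVP in the gas phase that comes to 27.3 kcal/mol.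

A standard state for a free energy of dissolved species fixes the concentration to which every species is referred when its free energy is counted. With that change of reference, the harmonic treatment gives a barrier in free energy (harmonic, 1 M) above the reactant at its lowest located minimum at ωB97M-V/def2-TZVP//B3LYP-D3(BJ)/def2-SVP in the gas phase that comes to 27.7 kcal/mol. The treatment after Grimme gives a barrier in free energy (low modes after Grimme, 1 M) above the reactant at its lowest located minimum at ωB97M-V/def2-TZVP//B3LYP-D3(BJ)/def2-SVP in the gas phase that comes to 27.3 kcal/mol.

Let us turn to the level of theory and leave the structures untouched. Keeping the structures of the saddle point and of the minima on both sides as B3LYP-D3(BJ)/def2-SVP gave them, the barrier in electronic energy above the reactant at its lowest located minimum in the gas phase is 23.1 kcal/mol at B3LYP-D3(BJ)/def2-SVP, 23.6 kcal/mol at B3LYP/6-31G(d), 29.4 kcal/mol at ωB97X-D/def2-SVP, 28.6 kcal/mol at ωB97X-D/def2-TZVP and 28.2 kcal/mol at ωB97M-V/def2-TZVP.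

Each of these levels can also be written as a shift. With B3LYP-D3(BJ)/def2-SVP as the reference, B3LYP/6-31G(d)//B3LYP-D3(BJ)/def2-SVP moves the barrier, counted from the reactant at its lowest located minimum, by no more than 0.5 kcal/mol, which counts as about the same, in electronic energy in the gas phase. Next on the board, with B3LYP-D3(BJ)/def2-SVP as the reference, ωB97X-D/def2-SVP//B3LYP-D3(BJ)/def2-SVP gives a barrier, counted from the reactant at its lowest located minimum, that is 6.3 kcal/mol higher, in electronic energy in the gas phase. The remaining entry reads like this: with B3LYP-D3(BJ)/def2-SVP as the reference, ωB97X-D/def2-TZVP//B3LYP-D3(BJ)/def2-SVP gives a barrier, counted from the reactant at its lowest located minimum, that is 5.5 kcal/mol higher, in electronic energy in the gas phase.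

The surroundings come last, with two solvents and two continuum models for each. We begin with at B3LYP-D3(BJ)/def2-SVP, in electronic energy, a conductor-like polarizable continuum model of toluene in place of the gas phase lowers the barrier, counted from the reactant at its lowest located minimum, by 1.1 kcal/mol. Its partner entry is that at B3LYP-D3(BJ)/def2-SVP, in electronic energy, the SMD (solvation model based on density) continuum model of toluene in place of the gas phase lowers the barrier, counted from the reactant at its lowest located minimum, by 1.4 kcal/mol. For the other solvent, at B3LYP-D3(BJ)/def2-SVP, in electronic energy, a conductor-like polarizable continuum model of acetonitrile in place of the gas phase lowers the barrier, counted from the reactant at its lowest located minimum, by 2.1 kcal/mol. We close this list with the statement that at B3LYP-D3(BJ)/def2-SVP, in electronic energy, the SMD (solvation model based on density) continuum model of acetonitrile in place of the gas phase lowers the barrier, counted from the reactant at its lowest located minimum, by 2.4 kcal/mol.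

Where does the step lead? The step shows a -14.6 kcal/mol reaction energy in electronic energy between the minima at the two ends of the path at B3LYP-D3(BJ)/def2-SVP in the gas phase. It also shows a -15.5 kcal/mol reaction energy in electronic energy between the minima at the two ends of the path at ωB97M-V/def2-TZVP//B3LYP-D3(BJ)/def2-SVP in the gas phase. The path computed for this step runs through the boat saddle point.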